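Here is what I have in front of me: `N#C[C:2]1=[C:5](C#N)[C@H:8]2[CH2:7][CH2:9][C@@H:11]1[CH:4]=[C:10]2C(F)(F)F>>N#C[c:2]1[c:5](C#N)[cH:8][c:10](C(F)(F)F)[cH:4][cH:11]1.[CH2:7]=[CH2:9]`. As drawn, from left to right, this step is a retro-Diels-Alder loss of an alkene from a bicyclooctadiene to an arene.

The forecaster thought first of the saturated bridge. It reasoned that C7 and C9 would leave as ethylene in one concerted motion. It expected the six remaining carbons to relax into a benzene ring.

I check that against the drawing. The reactant holds a six-membered ring with two double bonds. Its atoms, in order, are C2, C5, C8, C10, C4 and C11. One double bond joins C2 and C5. The other joins C4 and C10. C7 and C9 are bonded to each other, and they span the ring from C8 to C11. Two bonds break, C8-C7 and C11-C9. C2 and C5 each carry a cyano group. C10 carries the trifluoromethyl group.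

Now the height of the barrier. The forecaster judged all three groups strongly electron-withdrawing. It argued that an electron-poor diene part would do nothing for the electron flow of this step. That should keep the barrier from dropping very far. It also reasoned that the cyano groups should stabilise partial radical or allylic character at the transition state. That would lower the barrier somewhat.

Next, the saddle point. The forecaster expected both bridge bonds to be stretched but still interacting. It expected the two ends to be nearly equivalent. It also expected C8-C7 to be slightly more advanced in breaking than C11-C9, with C8 between C5 and C10 and with C11 next to the hydrogen-bearing C4. The forecaster judged that the ring would be only partway to full delocalization. It assumed that the bridge bonds would be stretched only part of the way to separation. It expected a central transition state.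

I turn to the calculation and take one bond at a time. The optimised reactant has C8-C7 at 1.57 Å at the reactant end of the path. The saddle point has C8-C7 at 2.11 Å at the transition state. The forecast of 2.26 Å for C8-C7 is 0.15 Å longer than the calculated value and counts as a hit.

Now the other bridge bond. I start from the reactant again, with C11-C9 at 1.57 Å at the reactant end of the path. The saddle point has C11-C9 at 2.15 Å at the transition state. The forecast of 2.20 Å for C11-C9 is 0.05 Å longer than the calculated value and counts as a hit. Side by side, C11-C9 at the transition state, 2.15 Å, is longer than C8-C7, 2.11 Å.

Lengths alone leave me short of a scale for how far each bond has come, and I want one. For that I use bond orders, and bond orders are Wiberg bond orders in the IAO basis and charges are IAO charges, at B3LYP-D3(BJ)/def2-SVP. The saddle point carries a bond order of 0.46 for C8-C7 at the transition state and a bond order of 0.44 for C11-C9. On the scale of the whole path, C8-C7 stands at 52% of its change in bond order, and C11-C9 stands at 54% of its change in bond order. On average the two breaking bonds stand at 53% of their change in bond order. The blind forecast that the transition state would be central holds: the saddle point is central. As for the timing, along the path C11-C9 and C8-C7 change together, and along the path the bonds change in one stage.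

I go round the ring next. The saddle point has a bond order of 1.18 for C8-C5 at the transition state, a bond order of 1.18 for C8-C10 and a bond order of 1.18 for C2-C11. Beside these I put a bond order of 1.22 for C11-C4. The two ring bonds drawn double in the reactant stand at a bond order of 1.46 for C5-C2 and a bond order of 1.61 for C4-C10. The departing pair has a bond order of 1.45 for C9-C7.

What about the charges? At one ring end of the bridge I compare a charge of -0.11 e on C8 at the reactant end of the path with a charge of -0.09 e on C8 at the transition state. On the bridge itself I compare a charge of -0.23 e on C9 at the reactant end of the path with a charge of -0.26 e on C9 at the transition state.

That leaves the energies. Energies are given in electronic energy at ωB97M-V/def2-TZVP//B3LYP-D3(BJ)/def2-SVP in the gas phase, unless something else is named, and a barrier is counted from the reactant at its lowest located minimum. For the overall balance, the calculation gives a reaction energy of 9.2 kcal/mol in electronic energy between the separate, relaxed molecules of the two sides at ωB97M-V/def2-TZVP//B3LYP-D3(BJ)/def2-SVP in the gas phase.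

Does the medium matter for the climb? I try a nonpolar one. Going from the gas phase to a conductor-like polarizable continuum model of toluene at B3LYP-D3(BJ)/def2-SVP, in electronic energy, moves the barrier, counted from the reactant at its lowest located minimum, by 0.3 kcal/mol, which counts as about the same. I try a polar one too. Going from the gas phase to a conductor-like polarizable continuum model of acetonitrile at B3LYP-D3(BJ)/def2-SVP, in electronic energy, moves the barrier, counted from the reactant at its lowest located minimum, by 0.6 kcal/mol, which counts as about the same.

Now the climb itself. The barrier in electronic energy above the reactant at its lowest located minimum in the gas phase, always with the saddle point and the minima on both sides as optimised at B3LYP-D3(BJ)/def2-SVP, comes to 30.9 kcal/mol at B3LYP-D3(BJ)/def2-SVP, 28.5 kcal/mol at B3LYP-D3(BJ)/def2-TZVP, 36.0 kcal/mol at M06-2X/6-31G(d), 37.5 kcal/mol at PBE0-D3(BJ)/def2-SVP and 37.2 kcal/mol at ωB97M-V/def2-TZVP. The blind forecast of 36.0 kcal/mol for the barrier in electronic energy above the reactant at its lowest located minimum at ωB97M-V/def2-TZVP//B3LYP-D3(BJ)/def2-SVP in the gas phase lies 1.2 kcal/mol under the calculated value and counts as a hit.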